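`O=c1o[cH:5][c:3](C(F)(F)F)[cH:7][cH:6]1.C[C:2]#[C:9]C(F)(F)F>>C[C:2]1=[C:9](C(F)(F)F)[C@@H:6]2C(=O)O[C@H:5]1[C:3](C(F)(F)F)=[CH:7]2`

`O=c1o[cH:5][c:3](C(F)(F)F)[cH:7][cH:6]1.CS[C:9]#[C:2]C>>CS[C:9]1=[C:2](C)[C@H:5]2OC(=O)[C@@H:6]1[CH:7]=[C:3]2C(F)(F)F`

The pair shown is made of two reactions of a single class: each time, from left to right as drawn, a Diels-Alder reaction of a 2-pyrone with an alkyne.

The trifluoromethyl member and the methylthio member start from one and the same pyrone, whose ring oxygen is bonded to C5 and whose carbonyl carbon is bonded to C6; C3, between C5 and C7, carries a trifluoromethyl group. The second molecule on each left-hand side is an alkyne with a C9-C2 triple bond and a methyl group on C2. Each right-hand side is a single molecule, a bicyclic lactone in which a lactone bridge spans a six-membered carbon ring. In both members the right-hand side has two bonds that the left-hand side lacks, C6-C9 and C5-C2, and no bond breaks. C9-C2 drops to a double bond, C7-C3 rises to a double bond, and C6-C7 and C3-C5 each drop to a single bond. The one group that is changed stands on C9: a trifluoromethyl group in the trifluoromethyl member, and a methylthio group, attached through its sulfur, in the methylthio member. On the left-hand side this group sits directly on an atom whose bonds change, the alkyne carbon C9. On the right-hand side it sits on the ring carbon C9, which is double-bonded to C2 and singly bonded to C6; C5 lies further off, bonded to C2.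

Reactants and products keep the structures optimised at B3LYP-D3(BJ)/def2-SVP, at whichever level their energy is computed; the reaction energies compared are electronic ones, for the gas phase; lower means further towards the negative; at 1.0 kcal/mol or less apart, two reaction energies are too close to call; right-hand side less left-hand side, taken between the separate, relaxed molecules of the two sides: that is either member's reaction energy.

The trifluoromethyl member's reaction energy at B3LYP-D3(BJ)/def2-SVP amounts to -41.0 kcal/mol, the methylthio member's to -39.2 kcal/mol; the two differ by 1.8 kcal/mol, with the trifluoromethyl member the lower.

The reaction energies at B3LYP-D3(BJ)/def2-TZVP are -32.9 kcal/mol (the trifluoromethyl member) and -31.9 kcal/mol (the methylthio member): a difference of 1.0 kcal/mol, too close to call.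

The difference, the methylthio member's reaction energy less the trifluoromethyl member's, is what a formal exchange would cost or give: the methylthio member's reaction forwards together with the trifluoromethyl member's backwards.

Putting B3LYP-D3(BJ)/def2-TZVP in place of B3LYP-D3(BJ)/def2-SVP shifts the trifluoromethyl member's reaction energy by +8.1 kcal/mol and the methylthio member's by +7.3 kcal/mol; the difference between the two changes by 0.8 kcal/mol, from +1.8 kcal/mol to +1.0 kcal/mol.

The count for this class covers 550 pairs built from 320 reactions: one reaction energy shifts by 7.0 kcal/mol and a pair's difference by 0.6 kcal/mol (median sizes); in eight pairs out of ten the difference changes by 1.0 kcal/mol at most; 430 pairs can be ranked at B3LYP-D3(BJ)/def2-SVP, and at B3LYP-D3(BJ)/def2-TZVP the ranking is unchanged in 391, reversed in none and lost, as too close, in 39; this pair is one of the pairs counted for the class.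

If a pair is a new one of this class, estimate the difference at B3LYP-D3(BJ)/def2-TZVP by the one at B3LYP-D3(BJ)/def2-SVP; eight times out of ten the two lie within 1.0 kcal/mol; the ranking is kept in 391 of 430 ranked pairs; for a single reaction energy the median shift is 7.0 kcal/mol: at least twice a difference's 0.6 kcal/mol; the counts compare one setting with the other and give no verdict on either level.

In this pair the difference changes by 0.8 kcal/mol, within the rule's 1.0 kcal/mol; at B3LYP-D3(BJ)/def2-SVP the lower reaction energy belongs to the trifluoromethyl member; at B3LYP-D3(BJ)/def2-TZVP the call is too close.

How often such an estimate holds was counted on some computed cases of the class; for further cases it may hold less often.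

With the geometries unchanged, a better level, ωB97M-V/def2-TZVP, gives reaction energies of -42.6 kcal/mol for the trifluoromethyl member and -40.6 kcal/mol for the methylthio member. By those values the trifluoromethyl member has the lower reaction energy.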